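I begin with what the forecaster could see. It could see the structures, the bonds that change, the level and the medium; it could see no number of the calculation.

Here is the step as drawn: `O[C@H]1[C@@H]2[N:6]3[C@H:4]1[CH2:8][C@H:1]23>>O[C@H]1[C@@H]([CH:1]=[CH2:8])[N:6]=[CH:4]1`.

I read the left side atom by atom. N6 is bonded to C1, to C4 and to a third carbon. That third carbon is also bonded to C1. N6, C1 and the third carbon make a three-membered ring. C8 is a methylene group between C1 and C4. N6, C1, C8 and C4 make a four-membered ring. The carbon bearing the hydroxyl group joins C4 to the third carbon, and this closes a second four-membered ring. The whole is a compact cage.

Now the right side. Two bonds break: C1-N6 and C8-C4. C1-C8 rises to a double bond, and this gives a vinyl group on the third carbon. C4-N6 rises to a double bond inside the four-membered ring that survives. The hydroxyl group stays where it was. I am settled on this reading.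

The forecaster reasoned that the product should lie far below the cage in energy. It concluded that the step should have a large driving force. It expected that drive to bring the transition state early, with the bonds stretched only in a limited way. It thought the orbital-symmetry penalty of such a fragmentation would be offset by the relief of the cage. It also expected the barrier to be kept down by that drive. It reasoned that C1-N6 should be the weaker of the two breaking bonds because that bond belongs to the three-membered ring. It expected C1-N6 to be clearly stretched at the transition state and C8-C4 to have begun lengthening. It guessed a figure for the barrier and a distance for each of the two bonds.

I turn to the calculation. What follows is electronic energy at B3LYP-D3(BJ)/def2-SVP in the gas phase wherever nothing else is named, with each barrier counted from the minimum at the reactant end of the path. The overall step comes with a reaction energy in electronic energy between the minima at the two ends of the path at B3LYP-D3(BJ)/def2-SVP in the gas phase that comes to -14.8 kcal/mol.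

How high is the climb? The calculation gives a 51.1 kcal/mol barrier in electronic energy above the minimum at the reactant end of the path at B3LYP-D3(BJ)/def2-SVP in the gas phase. The blind forecast of 27.0 kcal/mol for the barrier in electronic energy above the minimum at the reactant end of the path at B3LYP-D3(BJ)/def2-SVP in the gas phase was 24.1 kcal/mol too low.

What is the shape of the path? The path runs in one stage.

Now the geometry, one bond at a time. I take C8-C4. The optimised structures have C8-C4 at 1.54 Å at the reactant end of the path and C8-C4 at 1.95 Å at the transition state. The forecast of 1.85 Å for C8-C4 was 0.10 Å too short, which counts as a hit.

Now the other breaking bond. Here the optimised structures have C1-N6 at 1.49 Å at the reactant end of the path and C1-N6 at 2.08 Å at the transition state. The forecast of 2.15 Å for C1-N6 was 0.07 Å too long, which counts as a hit.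

I want bonds in place of distances now. By bond order is meant the Wiberg bond order in the IAO basis, by charge the IAO charge. For the breaking pair I read a C8-C4 bond order of 0.60 at the transition state and a C1-N6 bond order of 0.49. The bond order of C8-C4 at the transition state, 0.60, is larger than that of C1-N6, 0.49. On the side of the new double bonds I read a C1-C8 bond order of 1.40 at the transition state and a C4-N6 bond order of 1.31.

The charges come next, atom by atom. N6 carries a charge of -0.32 e on N6 at the reactant end of the path and a charge of -0.34 e on N6 at the transition state. C8 carries a charge of -0.26 e on C8 at the reactant end of the path and a charge of -0.31 e on C8 at the transition state.

How far has each breaking bond come? C8-C4 has covered 40% of the way to its product bond order, and C1-N6 has covered 49% of the way to its product bond order. And the whole step? The two breaking bonds have made 45% of their change in bond order on average. The blind forecast that the transition state would be early does not hold: this is a central transition state.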